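The step as drawn is `c12c(nc([c:3](n1)[Cl:2])NCc1ccccc1)cc(OC)cc2.C[NH:5]C>>c1cc(ccc1)CNc1[c:3]([NH+:5](C)C)nc2c(cc(cc2)OC)n1.[Cl-:2]`. In the substrate, C3 is a ring carbon that bears Cl2. One ring neighbour of C3 is a ring nitrogen; the other is a ring carbon that carries the benzylamino group. In the dimethylamine, N5 bears two methyl groups and one hydrogen.

What happens here is an attack of a neutral amine at a chlorine-bearing heteroaryl carbon. C3-N5 forms and C3-Cl2 breaks. On the product side, N5 on C3 keeps its hydrogen and both methyl groups and bears a formal positive charge, and chlorine stands apart as chloride.

How high is the saddle point between the two sides? And when several correct figures describe that one saddle point, which of them is meant by the barrier?

For what comes next, gas-phase electronic energy is meant, measured from the separate molecules, except where stated. The origin of both energies and geometries is OrbMol v2, a neural network potential. For this saddle point the calculation yields a barrier of 20.5 kcal/mol above the isolated molecules, in electronic energy. The path was traced from a single initial conformer.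

What happens to that figure when the kind of energy changes? Free energy is the next kind on hand here. Its treatment of low modes after Grimme places the entropy of each vibration between that of a harmonic oscillator and that of a free rotor, closer to the rotor the softer the vibration, and leaves zero-point energy and enthalpy harmonic. With that treatment, the saddle point has a barrier of 34.9 kcal/mol above the separate molecules, in free energy (low modes treated after Grimme, 298 K, 1 atm). In free energy, the barrier from the separated molecules lies 14.4 kcal/mol above its value in electronic energy.

From where is the barrier counted? The two partners offer two zeros: each molecule alone, or both held in one minimum. From the complex of the two partners the electronic barrier is 8.5 kcal/mol higher than from the separated molecules. The same saddle point also carries a barrier of 29.0 kcal/mol above the partners' complex, in electronic energy. Its free-energy counterpart comes out as a barrier of 30.2 kcal/mol above the partners' complex, in free energy.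

Where does the step lead? The step has a reaction energy that comes to -13.8 kcal/mol from the first minimum to the last, the products lying together as an ion pair (a count that starts at the reactant complex), in electronic energy. The potential imitates ωB97M-V with def2-TZVPD. A fit to DFT on like steps lowered the energy of the saddle point by three tenths of a kcal/mol.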